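Notes to self on this cycloaddition, starting from the drawings. `C1CC1[N+:7](=[CH2:3])[O-:1].C/[CH:6]=[CH:5]/C=O>>C[C@H:6]1[CH2:3][N:7](C2CC2)[O:1][C@@H:5]1C=O` To fix names, partner A is `[CH2:3]=[N+:7]([O-:1])C1CC1`, which bears O1, C3 and N7, and partner B is `C/[CH:6]=[CH:5]/C=O`, which bears C5 and C6. In partner A, N7 carries a cyclopropyl ring, a formal positive charge and a double bond to the unsubstituted methylene carbon C3. O1 carries the formal negative charge. In partner B, C6 bears a methyl group and C5 bears the aldehyde group. The product `C[C@H:6]1[CH2:3][N:7](C2CC2)[O:1][C@@H:5]1C=O` is a saturated ring of five atoms. To get there, C3-C6 forms and O1-C5 forms. C3-N7 drops to a single bond, and C6-C5 drops to a single bond.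

What would one say with no numbers at hand? The forecaster reasoned that the filled frontier orbital of the dipole would interact mainly with the empty one of the enal. It mistook the carbon end of the dipole for the nucleophilic terminus of that orbital, which in a nitrone is the oxygen, and it reasoned that a carbon-carbon bond should get going at longer range. The forecaster argued that the oxygen end would trail, and that the aldehyde next to C5 could spread out developing charge. From this the forecaster expected the carbon-carbon contact to be the tighter and the further developed of the two at the saddle point. For the height of the climb, the forecaster thought an enal should react readily for this class.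

Now the geometry, on the endo approach with a ring of five reacting atoms and with the aldehyde's carbonyl group s-cis to the reacting double bond beside it. The optimised saddle point has C3-C6 at 2.00 Å and O1-C5 at 2.35 Å at the transition state. For the carbon-carbon contact, the forecast of 2.15 Å for C3-C6 came out 0.15 Å too long, which counts as a hit. The forecast of 2.35 Å for O1-C5 came out exactly right, which counts as a hit.

How far has each bond come? A note on definitions: charges are IAO charges and bond orders are Wiberg bond orders in the IAO basis, at B3LYP-D3(BJ)/def2-SVP. In the calculation, C3-C6 has made 51% of its change in bond order at the transition state, while O1-C5 has made 24% of its change in bond order. On the question of which bond is further on, the blind forecast that C3-C6 would be further along than O1-C5 at the transition state holds: C3-C6 is further along than O1-C5 at the transition state. Following the whole path, along the path C3-C6 changes before O1-C5, and the path has a single stage.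

Which partner hands over electrons? At that point partner A has given up 0.12 e of charge at the transition state.

Energies come next, and the convention is this: the level is ωB97M-V/def2-TZVP//B3LYP-D3(BJ)/def2-SVP in the gas phase and the energies are given in electronic energy, unless something else is named; a barrier is counted from the separated molecules. The climb comes out as a 13.1 kcal/mol barrier in electronic energy above the separated molecules at ωB97M-V/def2-TZVP//B3LYP-D3(BJ)/def2-SVP in the gas phase. The step ends with a -30.6 kcal/mol reaction energy in electronic energy between the separate, relaxed molecules of the two sides at ωB97M-V/def2-TZVP//B3LYP-D3(BJ)/def2-SVP in the gas phase. Regarding the height, the blind forecast of 11.0 kcal/mol for the barrier in electronic energy above the separated molecules at ωB97M-V/def2-TZVP//B3LYP-D3(BJ)/def2-SVP in the gas phase came out 2.1 kcal/mol too low.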